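`CC(=O)[CH:8]=[N+:6]=[N-:4].COC[CH:1]=[CH2:5]`

Which bonds change in this step, and how far does its barrier depend on the method of calculation? An acetyl group sits on C8 of the diazo compound `CC(=O)[CH:8]=[N+:6]=[N-:4]`, so the carbonyl carbon is bonded directly to a reacting atom. C8 also bears one hydrogen and is the carbon end of the chain C8, N6, N4, in which N6 carries the formal positive charge and N4 the formal negative charge. In the alkene `[CH2:5]=[CH:1]COC`, C5 is a methylene end, and C1 bears one hydrogen and a methoxymethyl group, which places the ether oxygen one carbon away from C1. The reaction as drawn is `CC(=O)[CH:8]=[N+:6]=[N-:4].COC[CH:1]=[CH2:5]>>COC[C@@H:1]1[C@H:8](C(C)=O)[N:6]=[N:4][CH2:5]1`. As drawn, from left to right, this step is a 1,3-dipolar cycloaddition of a diazo compound to an alkene. Two new bonds form, C8-C1 and N4-C5. The carbon bearing the acetyl group joins the carbon bearing the methoxymethyl group, and the terminal nitrogen N4 joins the methylene end C5. C1-C5 drops to a single bond, and C8-N6 drops to a single bond. N6-N4 is drawn as a double bond on both sides of the arrow, and the formal charges on N6 and N4 are absent from the product as drawn. At the saddle point the reacting atoms form a ring of five atoms, and the acetyl group's carbonyl is s-trans to the reacting C8-N6 double bond. The product `COC[C@H:1]1[CH2:5][N:4]=[N:6][C@H:8]1C(C)=O` contains a new ring of five atoms, made up of C1, C8, N6, N4 and C5. The acetyl group on C8 and the methoxymethyl group on C1 now stand on neighbouring ring carbons, each of which bears one hydrogen and is drawn with a defined configuration. Both barriers are electronic energies in the gas phase, counted from the separated molecules, on geometries from B3LYP-D3(BJ)/def2-SVP. From M06-2X/def2-TZVP to ωB97M-V/def2-TZVP this step's barrier goes from 17.6 kcal/mol to 16.2 kcal/mol: by -1.4 kcal/mol. Its class, 633 steps computed alike, has a median of -1.5 kcal/mol for that change, with eight of ten from -2.0 kcal/mol to -0.9 kcal/mol: this step lies inside that span. For a next step of this class computed alike: add the class's median to the barrier at M06-2X/def2-TZVP and allow for 0.6 kcal/mol: so near the sum came to the barrier at ωB97M-V/def2-TZVP in eight of ten or more of these steps. For this step too the sum came within the allowance: 16.1 kcal/mol, 0.1 kcal/mol from its barrier at ωB97M-V/def2-TZVP.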